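On seeing `N#CNN` and `N=C=O`, the forecaster pictured one step in which an addition would be coupled to a shift of the cyano group from nitrogen to oxygen.

What do the drawn structures demand? In the labelled reaction `N#[C:9][NH:7]N.N=[C:4]=[O:1]>>[H]/N=[C:4](\[O:1][C:9]#N)[NH:7]N`, N7-C4 forms, C9-O1 forms and N7-C9 breaks. The four reacting atoms N7, C4, O1 and C9 make up a ring of four at the saddle point. The product is one molecule, `[H]/N=C(/NN)OC#N`.

Which part should come cheaply? The forecaster reasoned that the addition would be the easy part. It thought the lone pair on N7 would be made richer in electrons by the neighbouring amino group, and it thought the carbon of the other reactant would be strongly electrophilic. The forecaster concluded that the new bond from N7 to C4 should be quite short at the saddle point.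

Which part should cost? The forecaster argued that the cyano shift would be the costly part. It reasoned that the migrating carbon would have to bend, and that its old bond to nitrogen would weaken before the new bond to oxygen could have much strength. The forecaster expected the forming bond to oxygen to be long at the saddle point. It thought the small ring would keep the barrier up, while the pi system of the cyano group should help the migration.

Where should the saddle point lie? The forecaster judged that the product would be the poorer arrangement, which should pull the saddle point toward the product side. It reasoned that the easy addition would balance this, so that the guess was a central transition state.

What does the geometry look like? The calculation gives 1.49 Å for N7-C4 and 1.62 Å for C9-O1 and 1.60 Å for N7-C9 at the transition state.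

How far has each bond changed? Here by bond order is meant the Wiberg bond order in the IAO basis, by charge the IAO charge, at B3LYP-D3(BJ)/def2-SVP on the data set's geometries. The calculation gives a bond order of 0.85 for N7-C4 at the transition state, a bond order of 0.61 for C9-O1 and a bond order of 0.69 for N7-C9. On the shares of change: N7-C4 has made 75% of its change in bond order, C9-O1 has made 55% of its change in bond order, and N7-C9 has made 43% of its change in bond order. By these shares, the guess that N7-C9 would weaken before C9-O1 had much strength does not hold. On the two bonds at N7: at the transition state, N7-C9 is less advanced than N7-C4. For the three as a group, the three forming and breaking bonds have made 58% of their change in bond order on average at the transition state.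

How high is the climb? A word on the convention comes before the energies: what follows is electronic energy at B3LYP-D3/TZVP in the gas phase wherever nothing else is named, with each barrier counted from the separate reactants, each as the data set optimised it on its own. Bond orders and charges are ours, at B3LYP-D3(BJ)/def2-SVP on the geometries of the RGD1 data set; the energies are that set's own, at B3LYP-D3/TZVP; the set assigned the saddle point to this reaction with a trained classifier, and it reports no path followed from it at a DFT level. The calculation gives a barrier of 55.3 kcal/mol in electronic energy at B3LYP-D3/TZVP in the gas phase (above the separate reactants, each as the data set optimised it on its own). For the two sides it gives a reaction energy of 12.5 kcal/mol in electronic energy at B3LYP-D3/TZVP in the gas phase (between the molecules of the two sides, each as the data set optimised it on its own). For the way back it gives a 42.9 kcal/mol reverse barrier in electronic energy at B3LYP-D3/TZVP in the gas phase (above the product as the data set optimised it on its own).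

What became of each item? On the nitrogen-carbon distance: the blind forecast of 1.60 Å for N7-C4 at the transition state came out 0.11 Å too long, which counts as a hit. On the carbon-oxygen distance: the forecast of 1.90 Å for C9-O1 came out 0.28 Å too long. On the position of the saddle point: the blind forecast that the transition state would be central holds: the transition state is central. On the barrier: the blind forecast of 37.0 kcal/mol for the barrier in electronic energy at B3LYP-D3/TZVP in the gas phase (above the separate reactants, each as the data set optimised it on its own) came out 18.3 kcal/mol too low.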